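`Fc1c(F)c(F)c(/[C:8]([CH:11]=[CH2:10])=[CH:1]/[CH:3]=[CH:7]\[CH3:6])c(F)c1F>>Fc1c(F)c(F)c([C:8](=[CH:11]/[CH3:10])/[CH:1]=[CH:3]\[CH:7]=[CH2:6])c(F)c1F`

`CCOC(=O)/[C:8]([CH:11]=[CH2:10])=[CH:1]/[CH:3]=[CH:7]\[CH3:6]>>CCOC(=O)[C:8](=[CH:11]/[CH3:10])/[CH:1]=[CH:3]\[CH:7]=[CH2:6]`

The two reactions drawn here belong to one class: read from left to right, each is a [1,7]-sigmatropic hydrogen shift.

One thing differs between the two drawings: the group on C8, a pentafluorophenyl ring in the pentafluorophenyl member and an ethoxycarbonyl group in the ethoxycarbonyl member. Everything else is shared. Each reactant is an open-chain conjugated triene, seven carbons long; read it along C10, C11, C8, C1, C3, C7, C6. C10 is a terminal methylene, and C6 is a terminal methyl that carries H6. The pentafluorophenyl group is a six-carbon ring with five fluorines, bonded to C8 through its sixth ring carbon. In the ethoxycarbonyl group the carbonyl carbon is the atom bonded to C8, and the ethyl sits on the ester oxygen. Same reacting atoms in both reactions: H6-C10 forms and H6-C6 breaks. Along the chain, C6-C7, C3-C1 and C8-C11 each rise to a double bond, while C7-C3, C1-C8 and C11-C10 each drop to a single bond. Note where the group sits: on neither C6 nor C10, the two carbons that exchange H6. C8 is next to C11, and C11 is bonded to C10, so C8 stands two bonds from C10 and four from C6. Each product is again a triene on the same seven carbons, with C10 now the methyl end holding the former H6, C6 the methylene end, and the group still on C8.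

Which barrier is the lower is said only for gaps over 1.0 kcal/mol; electronic energy and the gas phase hold for every barrier here; both members' barriers are counted from the reactant at its lowest located minimum; both levels are asked on one set of geometries, optimised at B3LYP-D3(BJ)/def2-SVP.

The pentafluorophenyl member comes to a barrier of 26.8 kcal/mol at M06-2X/def2-TZVP, the ethoxycarbonyl member to one of 24.3 kcal/mol; between the two lies a gap of 2.5 kcal/mol, the ethoxycarbonyl member being the lower.

At ωB97M-V/def2-TZVP the calculation gives 28.4 kcal/mol for the pentafluorophenyl member and 25.8 kcal/mol for the ethoxycarbonyl member; between the two lies a gap of 2.6 kcal/mol, the ethoxycarbonyl member being the lower.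

Between M06-2X/def2-TZVP and ωB97M-V/def2-TZVP the two barriers move by +1.6 kcal/mol (the pentafluorophenyl member) and +1.5 kcal/mol (the ethoxycarbonyl member); taken as the ethoxycarbonyl member's barrier less the pentafluorophenyl member's, the gap is -2.5 kcal/mol at M06-2X/def2-TZVP and -2.6 kcal/mol at ωB97M-V/def2-TZVP, a move of 0.1 kcal/mol.

For the 164 pairs counted in this class, which 66 reactions make up, a barrier's move has a median size of 1.4 kcal/mol, a gap's move one of 0.2 kcal/mol, and eight of ten gaps move by no more than 0.4 kcal/mol; where the gap is called at M06-2X/def2-TZVP, in 97 pairs, the order holds at ωB97M-V/def2-TZVP in 87, turns in none and is too close to call in 10; this pair is among those counted.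

When a further pair of the class is taken up, carry the gap over from M06-2X/def2-TZVP to ωB97M-V/def2-TZVP unchanged and allow 0.4 kcal/mol, which covers eight cases of ten; against a gap's 0.2 kcal/mol, a barrier's own median move is 1.4 kcal/mol: twice as much or more; these numbers leave aside how near either level comes to the truth.

Worked on this pair: a move of 0.1 kcal/mol, within the 0.4 kcal/mol that eight of ten keep; and the order stands: the lower barrier is the ethoxycarbonyl member's at M06-2X/def2-TZVP and at ωB97M-V/def2-TZVP.

How often such an estimate holds was counted on some computed cases of the class; for further cases it may hold less often.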